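In `[CH:3]#[N+:1][S-:8].C[C:4](C)=[CH:5]c1cccc(F)c1>>C[C:4]1(C)[CH:3]=[N:1][S:8][C@@H:5]1c1cccc(F)c1`, the bonds to be made are C3-C4 and S8-C5, while C3-N1 goes from a drawn triple bond to a drawn double bond and C4-C5 drops to a single bond. The step drawn here, read from left to right, is a 1,3-dipolar cycloaddition of a nitrile sulfide to an alkene. The nitrile sulfide `[CH:3]#[N+:1][S-:8]` is a chain of three heavy atoms, C3, N1 and S8, with the formal positive charge on N1 and the formal negative charge on S8; C3 bears one hydrogen as its sole substituent. The alkene `C[C:4](C)=[CH:5]c1cccc(F)c1` has two differently substituted carbons. C4, the partner of C3, bears two methyl groups, and C5, the partner of S8, bears one hydrogen and a phenyl ring with fluorine in the meta position. The product `C[C:4]1(C)[CH:3]=[N:1][S:8][C@@H:5]1c1cccc(F)c1` is a five-membered ring of C3, N1, S8, C5 and C4 that carries no formal charges. Its C5 is a stereocentre, drawn with one configuration. A barrier is counted from the separated molecules; barriers are told in electronic energy, at B3LYP-D3(BJ)/def2-SVP; a solvent model enters by single points alone, on the geometries optimised in the gas phase. For this step the calculation gives a barrier of 6.3 kcal/mol in the gas phase and of 8.3 kcal/mol in a conductor-like polarizable continuum model of acetonitrile: a change of +2.0 kcal/mol. Across the 570 steps counted in this class, the median shift of the barrier is +2.6 kcal/mol; eight of ten lie between +1.7 kcal/mol and +4.4 kcal/mol; this step, itself counted, lies within that span. If a further step of this class is in question, its barrier in the gas phase plus 2.6 kcal/mol stands for the one in the conductor-like model of acetonitrile, plus or minus 1.8 kcal/mol, the span's greatest distance from the median; the margin tells how well the one medium's barrier can stand in for the other's, nothing on the continuum model's accuracy; with 1.8 kcal/mol of margin on 2.6 kcal/mol, eight cases of ten share the sign of the shift, while its size runs from +1.7 kcal/mol to +4.4 kcal/mol. On the present step 6.3 kcal/mol plus 2.6 kcal/mol comes out at 8.9 kcal/mol; in the conductor-like model of acetonitrile the calculation finds 8.3 kcal/mol, and that leaves 0.6 kcal/mol, inside the margin; without the 2.6 kcal/mol of the rule the gap is 2.0 kcal/mol.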